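`C[CH2:3][OH:4].C/[N:6]=[CH:9]/c1ccc(F)cc1`

H3-C9 and H4-N6 have to be made, and H3-C3 and O4-H4 have to be broken, in `C[CH2:3][OH:4].C/[N:6]=[CH:9]/c1ccc(F)cc1>>C[CH:3]=[O:4].C[NH:6][CH2:9]c1ccc(F)cc1`.

The step drawn here, read from left to right, is an uncatalysed transfer of two hydrogens from an alcohol to an imine.

What does each molecule on the left bring? `C[CH2:3][OH:4]` is ethanol: C3 carries a methyl group, H3 and one further hydrogen, and O4 carries H4. `C/[N:6]=[CH:9]/c1ccc(F)cc1` is an imine: N6 carries a methyl group, C9 carries one hydrogen and a para-fluorophenyl ring, and a double bond joins C9 and N6.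

Where do the two hydrogens go? H3 leaves C3 and passes to C9: H3-C3 breaks and H3-C9 forms. H4 leaves O4 and passes to N6: O4-H4 breaks and H4-N6 forms.

What becomes of C3-O4 and C9-N6? C3-O4 rises to a double bond, and C9-N6 drops to a single bond.

What stands on the right? `C[CH:3]=[O:4]` is acetaldehyde, with C3 as its carbonyl carbon, bearing a methyl group and one hydrogen. `C[NH:6][CH2:9]c1ccc(F)cc1` is a secondary amine: N6 carries a methyl group and a para-fluorobenzyl group, whose methylene carbon is C9.

Both levels are run on one set of geometries, from B3LYP-D3(BJ)/def2-SVP; the comparison is of electronic energies in the gas phase; each reaction energy is taken between the separate, relaxed molecules of the two sides. This step's reaction energy reads -0.7 kcal/mol at M06-2X/def2-TZVP and -2.3 kcal/mol at ωB97M-V/def2-TZVP: a shift of -1.6 kcal/mol. Within the class, over 168 counted steps, the same change of level shifts the reaction energy by -1.2 kcal/mol in the median, by -1.6 kcal/mol to -0.9 kcal/mol in eight of ten; among those counted, this step lies at the lower end of that span. As to a further step of the class, take 1.2 kcal/mol off its reaction energy at M06-2X/def2-TZVP to estimate the one at ωB97M-V/def2-TZVP, give or take 0.4 kcal/mol, that span's farthest reach from its median; such a margin covers the move from one level to the other and says nothing of the error left at the second. This step by the rule: -0.7 kcal/mol less 1.2 kcal/mol comes to -1.9 kcal/mol, where ωB97M-V/def2-TZVP gives -2.3 kcal/mol; the difference, 0.4 kcal/mol, is inside the margin.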